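Across the six reactions built like `Cl[C:5]#[N+:9][O-:2].C/[CH:6]=[N:4]/c1ccc(F)cc1>>C[C@H:6]1[O:2][N:9]=[C:5](Cl)[N:4]1c1ccc(F)cc1`, the chloro member, and differing only in the group on C5, how high are the barriers, and which other quantity changes from member to member along with them?

Two bonds have to be made, C5-N4 and O2-C6, and no bond is drawn as broken outright. C5-N9 drops to a double bond from the triple bond drawn in the reactant, and N4-C6 drops to a single bond. O2-N9 is drawn single on both sides. O2 starts with a negative formal charge and N9 with a positive one, and the drawn product carries neither. The product `C[C@H:6]1[O:2][N:9]=[C:5](Cl)[N:4]1c1ccc(F)cc1` holds a ring of five atoms. Read around that ring, O2 is bonded to N9 and C6, N9 to O2 and C5, C5 to N9 and N4, N4 to C5 and C6, and C6 to N4 and O2. N4 keeps the fluorophenyl ring and ends with three single bonds to carbon. At the transition state of every member, the reacting atoms form a ring of five atoms.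

One partner stays the same throughout: `C/[CH:6]=[N:4]/c1ccc(F)cc1`, with a methyl group on C6 and the fluorophenyl ring on N4. C6 takes up the bond to O2, and N4 takes up the bond to C5. The other partner changes: `Cl[C:5]#[N+:9][O-:2]` in the chloro member, `[O-:2][N+:9]#[C:5]C(F)(F)F` in the trifluoromethyl member, `[CH:5]#[N+:9][O-:2]` in the hydrogen member, `C=C[C:5]#[N+:9][O-:2]` in the vinyl member, `C[C:5]#[N+:9][O-:2]` in the methyl member and `[O-:2][N+:9]#[C:5]Br` in the bromo member. Every member carries the varied group directly on a reacting atom: C5, the carbon that receives the new bond from N4. The group stays on that carbon in the product, between N9 and N4.

By the atom joined to C5, the members fall into three groups as drawn. In the chloro and bromo members a halogen sits on C5. In the trifluoromethyl, vinyl and methyl members a carbon sits there, and these three differ in what that carbon carries: three fluorines, a double bond to a further carbon, or three hydrogens. In the hydrogen member C5 bears a single hydrogen atom. Ring size and the atoms that take up the new bonds stay the same across the six. Three things remain open at this stage: how high each barrier is, where the two new bonds stand at the transition state, and whether any quantity moves along with the barrier.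

How high is the climb in each member? The energies need a convention: unless something else is named, an energy here is an electronic energy at ωB97M-V/def2-TZVP on geometries from B3LYP-D3(BJ)/def2-SVP in the gas phase and a barrier is counted from the separated molecules. The calculation finds that the lowest barrier in electronic energy above the separated molecules at ωB97M-V/def2-TZVP//B3LYP-D3(BJ)/def2-SVP in the gas phase in the series is 5.6 kcal/mol, for the chloro member. In the same calculation, the highest barrier in electronic energy above the separated molecules at ωB97M-V/def2-TZVP//B3LYP-D3(BJ)/def2-SVP in the gas phase in the series is 11.6 kcal/mol, for the hydrogen member. The six members span a range of 6.0 kcal/mol between the lowest and the highest value of the barrier in electronic energy above the separated molecules at ωB97M-V/def2-TZVP//B3LYP-D3(BJ)/def2-SVP in the gas phase in the series. The second halogen member can be set beside a carbon-bound one: the barrier in electronic energy above the separated molecules at ωB97M-V/def2-TZVP//B3LYP-D3(BJ)/def2-SVP in the gas phase for the bromo member, 7.1 kcal/mol, is lower than that for the methyl member, 8.7 kcal/mol. The trifluoromethyl group on C5 gives a barrier for the trifluoromethyl member of 6.9 kcal/mol in electronic energy above the separated molecules at ωB97M-V/def2-TZVP//B3LYP-D3(BJ)/def2-SVP in the gas phase. With the vinyl group there, the computed climb is a barrier for the vinyl member of 7.8 kcal/mol in electronic energy above the separated molecules at ωB97M-V/def2-TZVP//B3LYP-D3(BJ)/def2-SVP in the gas phase.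

What do the transition states look like? Two terms come in here: by bond order is meant the Wiberg bond order in the IAO basis, by charge the IAO charge, at B3LYP-D3(BJ)/def2-SVP. Where on the path do these structures stand? The transition state is early in all six members. The two forming distances come next, group by group. For the halogens, the optimised structures have C5-N4 at 2.05 Å and O2-C6 at 2.51 Å at the transition state of the chloro member, and C5-N4 at 2.04 Å and O2-C6 at 2.47 Å at the transition state of the bromo member. The carbon-bound groups give C5-N4 at 1.95 Å and O2-C6 at 2.86 Å at the transition state of the trifluoromethyl member, C5-N4 at 2.01 Å and O2-C6 at 2.42 Å at the transition state of the vinyl member and C5-N4 at 2.02 Å and O2-C6 at 2.33 Å at the transition state of the methyl member. With hydrogen on C5 the saddle point has C5-N4 at 1.99 Å and O2-C6 at 2.49 Å at the transition state of the hydrogen member. Of the two new bonds in the trifluoromethyl structure, which has come further? At the transition state of the trifluoromethyl member, C5-N4 is further along than O2-C6.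

Does the O2-C6 distance at the transition state go along with the barrier?

Among the six members, in six of the nine pairs that differ in both, the lower barrier in electronic energy above the separated molecules at ωB97M-V/def2-TZVP//B3LYP-D3(BJ)/def2-SVP in the gas phase goes with the longer O2-C6 distance at the transition state, in the other three with the shorter: the two do not go one way together; in two further pairs the barrier differs though that distance does not.

The next quantity is the charge on C5, the atom that bears the varied group. In rising order of the charge on C5 at the transition state: the hydrogen member, -0.09 e, and the bromo member, -0.08 e, about the same; the chloro member, -0.02 e, and the trifluoromethyl member, -0.01 e, about the same; the vinyl member, 0.09 e, and the methyl member, 0.10 e, about the same.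

Does this charge go along with the barrier?

Among the six members, in five of the nine pairs that differ in both, the lower barrier in electronic energy above the separated molecules at ωB97M-V/def2-TZVP//B3LYP-D3(BJ)/def2-SVP in the gas phase goes with the more positive charge on C5 at the transition state, in the other four with the more negative: the two do not go one way together; in two further pairs the barrier differs though that charge does not.

The last quantity is the reaction energy of each member. In rising order of the reaction energy in electronic energy between the separate, relaxed molecules of the two sides at ωB97M-V/def2-TZVP//B3LYP-D3(BJ)/def2-SVP in the gas phase: the chloro member, -52.9 kcal/mol; the bromo member, -50.9 kcal/mol; the trifluoromethyl member, -47.1 kcal/mol; the vinyl member, -44.3 kcal/mol, and the methyl member, -43.8 kcal/mol, and the hydrogen member, -43.6 kcal/mol, about the same.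

Does the reaction energy go along with the barrier here?

Among the six members, in every pair that differs in both, the lower barrier in electronic energy above the separated molecules at ωB97M-V/def2-TZVP//B3LYP-D3(BJ)/def2-SVP in the gas phase goes with the lower reaction energy between the separate, relaxed molecules of the two sides; in two further pairs the barrier differs though the reaction energy does not.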